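`[Rh+2:1]<-1<-2<-3<-4([O:6]C(C(C)(C)C)=[O:4])(<-[cH]5[cH]4[cH]3[cH]2[cH-]15)<-[n:2]1c(cncc1N[C@H](C)c1ccc(cc1)F)-c1[cH:3]c2c([nH]nc2C)cc1`

Begin with what stays the same on both sides of the step. Rh1 keeps N2, a ring nitrogen of a pyrazine, and both carbons beside N2 carry a group. One holds an amine whose nitrogen bears a stereogenic carbon with a methyl group and a para-fluorophenyl ring. The other holds the benzene ring of an indazole, whose pyrazole part keeps its methyl group and its nitrogen-bound hydrogen. The tert-butyl group stays on the carboxylate carbon throughout. Now look at the step: `[Rh+2:1]<-1<-2<-3<-4([O:6]C(C(C)(C)C)=[O:4])(<-[cH]5[cH]4[cH]3[cH]2[cH-]15)<-[n:2]1c(cncc1N[C@H](C)c1ccc(cc1)F)-c1[cH:3]c2c([nH]nc2C)cc1>>[Rh+2:1]1<-2<-3<-4<-5(<-[O:6]=C(C(C)(C)C)[OH:4])(<-[cH]6[cH]2[cH]5[cH]3[cH-]46)<-[n:2]2c(cncc2N[C@@H](c2ccc(F)cc2)C)-c2ccc3[nH]nc(c3[c:3]12)C`.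

What happens here is a metalation of an aromatic carbon by rhodium, with the proton passed to a bound carboxylate. Every length and energy you meet below has one origin. The source of energies and structures is OrbMol v2, which is a neural network potential.

What sits on the metal? In the starting complex Rh1 bears cyclopentadienyl and pivalate. Which atoms take part? By the drawing, Rh1-C3 and H3-O4 form, and C3-H3 breaks. C3 is a benzene carbon of the indazole, next to the ring fusion and next to the carbon that links the benzene ring to the pyrazine. How do you read the marks around the metal? An arrow in the drawing shows a ligand atom that lends electrons to the metal, and arrows from neighbouring carbons stand for one side-on hold.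

Now for what the drawing leaves open. Is C3 already near the metal? It is not drawn, but at the start C3 is in contact with Rh1. What about the charge? The system is a cation with one charge, computed without a counterion. And where exactly does the count begin? The start is the form with one arm of the carboxylate free, and the cost of getting there from the chelate is left out. This is a single step of the cycle, from a complex treated as already formed.

With the cast in place, walk through the three points. What happens between the metal and the carbon? Rh1-C3 runs from 2.44 Å in the starting form to 2.18 Å at the top of the barrier and to 2.04 Å in the final form. What about the travelling hydrogen? C3-H3 is 1.09 Å in the starting form and 1.31 Å at the top of the barrier. Where does it land? H3-O4 runs from 1.34 Å at the top of the barrier to 0.98 Å in the final form. What line does it follow on the way? The angle C3-H3-O4 is 169° at the top of the barrier. And the oxygen that stays on the metal? Rh1-O6 runs from 2.04 Å in the starting form to 2.08 Å at the top of the barrier and to 2.14 Å in the final form. How are the atoms arranged around rhodium? The angle O6-Rh1-C3 is 100° at the top of the barrier. In the final form, Rh1, N2, the two carbons that link the rings, and C3 make up a five-membered ring. At the top of the barrier the angle N2-Rh1-C3 is 77°, in the final form 79°.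

Now the energies: what stands behind them? OrbMol v2 imitates ωB97M-V/def2-TZVPD; a small network taught at that level on similar steps corrected its electronic energies. The electronic energies hold no zero-point energy, and a hydrogen moves in this step. Barriers count from the first minimum, as gas-phase electronic energy. The path climbs to a saddle point 5.6 kcal/mol above the start. A single starting conformer lies behind the barrier. Where does the path end? Counted from the start, the final form is 10.9 kcal/mol lower. That leaves a return barrier of 16.5 kcal/mol.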